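Which bonds have to change when this diazo ketone gives up its nitrogen, and how high is the barrier for that step?

Start with the reaction as drawn, `N#CCC[CH2:6][C:9](=O)[CH:8]=[N+:4]=[N-:1]>>N#CCC[CH2:6][CH:8]=[C:9]=O.[N:4]#[N:1]`: C6-C8 forms, C6-C9 breaks and C8-N4 breaks. That makes one new bond and two lost ones. Now read the left side atom by atom. C9 is the carbonyl carbon, and it has three neighbours: its oxygen, the methylene carbon C6 and C8. C6 is the end of a chain of three methylene groups, and the other end of that chain carries the cyano group. C8 bears one hydrogen and a double bond to N4. N4 carries the formal positive charge and has a double bond to N1, which carries the formal negative charge.

Now the right side, where there are two molecules. One is dinitrogen, made of N4 and N1 alone, and N4-N1 rises to a triple bond. The formal charges are gone. The other is a ketene: C9 has two neighbours, its oxygen and C8, and C9-C8 rises to a double bond. C8 keeps its hydrogen, and its other neighbour is now C6. The chain has changed carbons: it stood on C9 and it stands on C8, in the place that the nitrogens held. The oxygen stays on C9, and the cyano group and the two other methylene groups are drawn the same on both sides.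

The structures tell us what has to change; the height of the barrier has to come from a calculation.

Each number in a solvent rests on single points at the gas-phase geometries, in electronic energy at B3LYP-D3(BJ)/def2-SVP, and is set against the gas phase; the barrier is counted from the minimum at the reactant end of the path; up to 0.5 kcal/mol counts as about the same. For the step from the diazo ketone to the ketene and dinitrogen, the calculation finds a barrier of 45.0 kcal/mol in the gas phase. With the conductor-like model, acetonitrile lowers the barrier by 0.5 kcal/mol; toluene lowers it by 0.4 kcal/mol: both count as about the same as in the gas phase. With SMD, acetonitrile raises the barrier by 0.1 kcal/mol; toluene raises it by 0.8 kcal/mol: the first counts as about the same as in the gas phase. For toluene SMD leaves the barrier 1.2 kcal/mol above the conductor-like model's, the larger of the two gaps between the models. Charges are IAO charges. The labelled atoms are C6, the chain's methylene carbon, C8, the carbon bearing the diazo group, C9, the carbonyl carbon, and N4 and N1, the two nitrogens; at them C6-C8 forms, C6-C9 and C8-N4 break, C9-C8 rises to a double bond and N4-N1 rises to a triple bond. Signs aside, the labelled atoms bear 0.37 e less charge at the transition state than at the reactant end of the path. Of every 100 steps computed alike whose labelled atoms bear over 0.10 e less charge, signs aside, at the transition state, acetonitrile in the conductor-like model lowers the barrier in 31, leaves it about the same in 36 and raises it in 33: this step is one of the 36 with about the same barrier; in SMD acetonitrile leaves this step's barrier about the same. This step's gas-phase barrier is better taken from ωB97M-V/def2-TZVP, which on the same geometries gives 34.9 kcal/mol.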